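In `N[C:3](=O)[C:4](=O)C/[CH:2]=[CH:7]\N>>N[C:3](=O)[CH:7](N)[CH:2]1C[C:4]1=O` the bonds to make are C3-C7 and C4-C2, and the bond to break is C3-C4. I start where I start with any route, with what is joined to what. In the reactant the amide carbon C3 is bonded to the ketone carbon C4, C2 and C7 share the double bond, and C7 carries the amino group. In the product C3 is bonded to C7, and C4 keeps its oxygen and has closed a three-membered ring with C2 and the methylene carbon. C7-C2 drops to a single bond. So an amide group changes carbons and a ring closes in the same step.

The calculation located the saddle point, where the reacting atoms form a ring of four atoms, and the minima on both sides at B3LYP-D3(BJ)/def2-SVP. The other levels are single points on those same structures. How high is the barrier to this rearrangement? How much does that number shift from one level to another? And what happens to the energy of the product end of the path?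

For everything that comes now, the level is B3LYP-D3(BJ)/def2-SVP in the gas phase and the energies are given in electronic energy, unless something else is named; a barrier is counted from the minimum at the reactant end of the path.

I want the shifts in hand ahead of the barriers, since a paper usually quotes one level and leaves the reader to wonder about the others. Take the dispersion term on its own: at B3LYP-D3(BJ)/def2-SVP, in electronic energy, the D3(BJ) dispersion term lowers the barrier, counted from the minimum at the reactant end of the path, by 1.3 kcal/mol. Next comes a different functional with a different basis set: going from B3LYP-D3(BJ)/def2-SVP to M06-2X/def2-TZVP//B3LYP-D3(BJ)/def2-SVP, in electronic energy in the gas phase, moves the barrier, counted from the minimum at the reactant end of the path, by 0.1 kcal/mol, which counts as about the same. One further level remains: going from B3LYP-D3(BJ)/def2-SVP to ωB97M-V/def2-TZVP//B3LYP-D3(BJ)/def2-SVP, in electronic energy in the gas phase, raises the barrier, counted from the minimum at the reactant end of the path, by 1.9 kcal/mol.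

Now the height itself, the figure a synthetic chemist goes looking for: keeping the structures of the saddle point and of the minima on both sides as B3LYP-D3(BJ)/def2-SVP gave them, the barrier in electronic energy above the minimum at the reactant end of the path in the gas phase is 79.7 kcal/mol at B3LYP-D3(BJ)/def2-SVP, 81.0 kcal/mol at B3LYP/def2-SVP, 79.8 kcal/mol at M06-2X/def2-TZVP and 81.6 kcal/mol at ωB97M-V/def2-TZVP.

The other end of the path gets the same treatment, with the three-membered ring closed and the amide carbon on its new neighbour. That end carries a reaction energy of 32.3 kcal/mol in electronic energy between the minima at the two ends of the path at B3LYP-D3(BJ)/def2-SVP in the gas phase. Beside it stands a reaction energy of 32.8 kcal/mol in electronic energy between the minima at the two ends of the path at B3LYP/def2-SVP//B3LYP-D3(BJ)/def2-SVP in the gas phase. Then comes a reaction energy of 27.3 kcal/mol in electronic energy between the minima at the two ends of the path at M06-2X/def2-TZVP//B3LYP-D3(BJ)/def2-SVP in the gas phase. The last of the four is a reaction energy of 27.8 kcal/mol in electronic energy between the minima at the two ends of the path at ωB97M-V/def2-TZVP//B3LYP-D3(BJ)/def2-SVP in the gas phase.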